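A: Start with what the forecaster had in front of it: the structures, the bonds that change, the level of theory, the medium and the question asked. It saw no number from the calculation.

B: Then show me the step it saw.

A: As drawn: `c1cc(/[CH:4]=[CH:3]\[CH2:7][O:2][CH:9]=[CH2:1])co1>>c1cc([C@H:4]([CH2:1][CH:9]=[O:2])[CH:3]=[CH2:7])co1`

B: What can anyone read off that drawing?

A: O2 carries the vinyl unit C9 and C1, and O2 is joined through C7 to the double bond between C3 and C4. A furyl ring stands on C4, and the alkene is cis. The step drawn here, read from left to right, is a Claisen-type [3,3]-sigmatropic rearrangement of an allyl vinyl or allyl aryl ether, sulfide or amine.

B: Which bonds are involved?

A: C1-C4 forms and O2-C7 breaks in the same step. C9-O2 rises to a double bond and so does C7-C3, while C1-C9 and C3-C4 each drop to a single bond. The reacting atoms form a ring of six.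

B: How did the forecaster get from there to a barrier?

A: The forecaster reasoned that the furyl ring would give up some conjugation as C4 became tetrahedral, and that this would cost a little. It reasoned that the ring should also stabilise partial radical or cationic character at C4. The forecaster assumed that the cis alkene would force the ring into a pseudo-axial seat in a chair. The forecaster concluded that the barrier would lie close to that of the same system without the ring and slightly above it.

B: And the geometry?

A: The forecaster expected the carbon-oxygen bond to be stretched and the forming bond to be still long. It thought the aryl group on C4 would lengthen the forming bond a bit further. It judged that both bonds would stand between their bonded and nonbonded values, and that the transition state would therefore be central.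

B: Now the calculation. What sort of saddle point does it locate?

A: It locates one with a single imaginary frequency of 395i cm-1. The path runs in one stage.

B: Take the forming bond.

A: The path ends with C1-C4 measuring 1.55 Å at the product end of the path, and the optimised saddle point has C1-C4 measuring 2.43 Å at the transition state. The forecast of 2.30 Å for C1-C4 was 0.13 Å too short, which counts as a hit.

B: The bond that breaks?

A: The path starts with O2-C7 measuring 1.42 Å at the reactant end of the path, and the saddle point has O2-C7 measuring 1.97 Å at the transition state. The forecast of 1.93 Å for O2-C7 was 0.04 Å too short, which counts as a hit.

B: What scale do you use for the bonding next?

A: Charges are IAO charges and bond orders are Wiberg bond orders in the IAO basis, at B3LYP-D3(BJ)/def2-SVP. On that scale the saddle point carries C1-C4 with a bond order of 0.27 at the transition state and O2-C7 with a bond order of 0.39. C1-C4 stands at 28% of its change in bond order, and O2-C7 stands at 59% of its change in bond order. The two forming and breaking bonds have made 44% of their change in bond order on average. The blind forecast that the transition state would be central holds: the transition state is central.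

B: Can you separate the two bonds?

A: O2-C7 is further along than C1-C4 at the transition state. The step comes with a synchronicity of 0.65 at the transition state.

B: And the motion over the saddle point?

A: Of the stretching of the two forming and breaking bonds in the imaginary mode, O2-C7 makes up 57%.

B: What about the remaining bonds of the ring?

A: Around C9 the structure has C9-O2 with a bond order of 1.42 at the transition state and C1-C9 with a bond order of 1.51. Around C3 it has C7-C3 with a bond order of 1.43 and C3-C4 with a bond order of 1.47.

B: That leaves the energies. What is the convention?

A: Barriers are counted from the reactant at its lowest located minimum; unless something else is named they are given in enthalpy, in the gas phase, at M06-2X/def2-TZVP//B3LYP-D3(BJ)/def2-SVP. For the step as drawn the calculation arrives at a reaction energy in enthalpy between the separate, relaxed molecules of the two sides at M06-2X/def2-TZVP//B3LYP-D3(BJ)/def2-SVP in the gas phase that comes to -11.8 kcal/mol.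

B: And the climb to the saddle point?

A: Here the calculation gives a 34.7 kcal/mol barrier in enthalpy above the reactant at its lowest located minimum at M06-2X/def2-TZVP//B3LYP-D3(BJ)/def2-SVP in the gas phase. The blind forecast of 30.5 kcal/mol for the barrier in enthalpy above the reactant at its lowest located minimum at M06-2X/def2-TZVP//B3LYP-D3(BJ)/def2-SVP in the gas phase was 4.2 kcal/mol too low.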